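`C[C:5]([CH:2]=[CH2:3])=[CH2:6].c1ccc([CH:4]=[S:1])cc1>>C[C:5]1=[CH:2][CH2:3][S:1][C@H:4](c2ccccc2)[CH2:6]1`

`O=C[C:5]([CH:2]=[CH2:3])=[CH2:6].c1ccc([CH:4]=[S:1])cc1>>O=C[C:5]1=[CH:2][CH2:3][S:1][C@@H:4](c2ccccc2)[CH2:6]1`

Read from left to right, both reactions drawn here are of one class: each is a hetero-Diels-Alder reaction of a diene with a thiocarbonyl compound.

One group is swapped between the two drawings: the substituent on C5 is a methyl group in the methyl member and a formyl group in the formyl member. Everything else reads identically, so one description does for both. The diene is a four-carbon chain, C6, C5, C2, C3, with double bonds C6-C5 and C2-C3; C5 is one of its two inner carbons. The partner in both reactions is thiobenzaldehyde: a carbon-sulfur double bond, C4-S1, with a phenyl group on C4. Two bonds form: C6-C4 and C3-S1. Nothing breaks outright. C6-C5, C2-C3 and C4-S1 each drop to a single bond, and C5-C2 rises to a double bond. Now the position of the varied group. C5 gains no new bond of its own, but it is directly bonded to C6, which does. C3, the other diene atom that gains a bond, stands two bonds away from C5. Each product is a six-membered ring of C5, C2, C3, S1, C4 and C6, with one sulfur and five carbons. Its ring double bond is C5-C2, the phenyl group stands on C4, and the varied group stays on C5.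

A barrier means, for both members, the height above the separated molecules; the barriers are given at B3LYP-D3(BJ)/def2-SVP, in the gas phase, all of them; both kinds of energy are computed on one set of geometries, optimised at B3LYP-D3(BJ)/def2-SVP, with the harmonic frequencies from there; at 1.0 kcal/mol or less a gap counts as too close to call; for the free energies every molecule counts as an ideal gas at 1 atm and 298.15 K; two freely moving molecules have become one body at the saddle point, which trades translation and rotation for vibration, and the free energy counts this trade where the electronic energy does not. Each member's transition state is the exo one; the endo paths are not compared here.

The barriers in electronic energy are 4.8 kcal/mol for the methyl member and 2.7 kcal/mol for the formyl member: the two lie 2.1 kcal/mol apart, and the formyl member has the lower barrier.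

In free energy, the methyl member has a barrier of 18.4 kcal/mol and the formyl member one of 16.7 kcal/mol; the gap is 1.7 kcal/mol, and the lower barrier is the formyl member's.

Going from electronic energy to free energy, the barrier of the methyl member moves by +13.6 kcal/mol, that of the formyl member by +14.0 kcal/mol: the gap (the formyl member's barrier less the methyl member's) goes from -2.1 kcal/mol to -1.7 kcal/mol and so moves by 0.4 kcal/mol.

For the 80 pairs counted in this class, which 107 reactions make up, barriers move by 14.8 kcal/mol in the median, gaps by 0.2 kcal/mol, each taken without its sign; in eight of ten pairs the gap moves by 0.6 kcal/mol at most; 57 of the pairs have a gap that is called in electronic energy: in free energy the order is kept in 54 of these, turned round in none and too close to call in 3; this pair is among those counted.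

Should a further pair of this class come up, take the gap in electronic energy as the estimate of the gap in free energy, usually to within 0.6 kcal/mol; a single barrier is another matter: its median move, 14.8 kcal/mol, is at least twice the gap's, 0.2 kcal/mol; what is counted is what the change of the kind of energy does to a pair's gap, not the error of the harmonic treatment.

With 0.4 kcal/mol, the move of this pair's gap lies within the allowance of 0.6 kcal/mol; and the order stands: the lower barrier is the formyl member's in electronic energy and in free energy.

How often such an estimate holds was counted on some computed cases of the class; for further cases it may hold less often.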